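Notes to self, one fragmentation step. The forecaster could see the structures, the list of bonds that change and what was being asked; it could see no energy, no length and no other number from the calculation.

The reaction as drawn: `C=[C:7](/[CH:5]=[C:3](\N)NC)[CH2:4][NH2:6]>>[NH:6]=[CH2:4].C=[C:7]=[CH:5][CH:3](N)NC`.

Reading it off the drawing: N6 carries H6 and is joined to C4, and C4 is joined to C7. C7 also carries a methylene end and is joined to C5, and C5 is double-bonded to C3. C3 carries an amino group and a methylamino group. The right-hand side has two fragments, `[CH2:4]=[NH:6]` and the allene `C=[C:7]=[CH:5][CH:3](N)NC`. C3-H6 forms, while N6-H6 and C4-C7 break. Three further bonds change order: C4-N6 rises to a double bond, C7-C5 rises to a double bond, and C3-C5 drops to a single bond. At the transition state the reacting atoms H6, N6, C4, C7, C5 and C3 form a ring of six atoms.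

The forecaster pictured one motion in which all of these changes run together. It reasoned that a strong carbon-carbon single bond must break here with no charge separation to help. The forecaster mistook the acceptor end at C3 for the electron-rich end, which in this ketene aminal is C5, and judged that this supposed richness at C3 and the aminal-like product would lower the barrier somewhat. The forecaster argued that the step should cost energy overall. It reasoned that a carbon-carbon single bond would be traded for an imine pi bond plus a cumulated pi bond, with the diene conjugation lost. The forecaster inferred that the transition state should shift toward the products and be late. It expected C3-H6 to be still fairly long at the transition state and N6-H6 to be already clearly stretched.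

Now the calculation. The level is ωB97M-V/def2-TZVP//B3LYP-D3(BJ)/def2-SVP in the gas phase and the energies are given in electronic energy, unless something else is named; a barrier is counted from the minimum at the reactant end of the path. How high is the climb? The calculation finds a 77.6 kcal/mol barrier in electronic energy above the minimum at the reactant end of the path at ωB97M-V/def2-TZVP//B3LYP-D3(BJ)/def2-SVP in the gas phase. The blind forecast of 36.0 kcal/mol for the barrier in electronic energy above the minimum at the reactant end of the path at ωB97M-V/def2-TZVP//B3LYP-D3(BJ)/def2-SVP in the gas phase was 41.6 kcal/mol too low. Next comes a reaction energy in electronic energy between the minima at the two ends of the path at ωB97M-V/def2-TZVP//B3LYP-D3(BJ)/def2-SVP in the gas phase that comes to 42.7 kcal/mol.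

Now the saddle point. The optimised structure has a single imaginary frequency of 1169i cm-1, and the path has a single stage. Which bonds carry that mode? C3-H6 makes up 47% of the stretching of the three forming and breaking bonds in the imaginary mode, and N6-H6 makes up 50% of the stretching of the three forming and breaking bonds in the imaginary mode. C4-C7 makes up 2% of the stretching of the three forming and breaking bonds in the imaginary mode.

Start with the nitrogen side of the hydrogen shift. The computed geometry has N6-H6 measuring 1.02 Å at the reactant end of the path and N6-H6 measuring 1.38 Å at the transition state. The forecast of 1.28 Å for N6-H6 was 0.10 Å too short, which counts as a hit. On the carbon side of the shift, the path has C3-H6 measuring 1.11 Å at the product end of the path and C3-H6 measuring 1.31 Å at the transition state. The forecast of 1.42 Å for C3-H6 was 0.11 Å too long. Along the carbon-carbon bond that breaks, the path shows C4-C7 measuring 1.52 Å at the reactant end of the path and C4-C7 measuring 2.20 Å at the transition state.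

Bond orders and charges are the next thing to write down. Charges are IAO charges and bond orders are Wiberg bond orders in the IAO basis, at B3LYP-D3(BJ)/def2-SVP. The saddle point has C3-H6 with a bond order of 0.49 at the transition state, N6-H6 with a bond order of 0.39 and C4-C7 with a bond order of 0.34. The bond order of N6-H6 at the transition state, 0.39, and that of C4-C7, 0.34, are about the same. The three bonds that change order stand at C4-N6 with a bond order of 1.55 at the transition state, C7-C5 with a bond order of 1.55 and C3-C5 with a bond order of 1.19.

Charges on the atoms around the moving hydrogen come next. The nitrogen side shows -0.54 e on N6 at the reactant end of the path and -0.44 e on N6 at the transition state. The migrating hydrogen has 0.23 e on H6 at the reactant end of the path and 0.19 e on H6 at the transition state. The receiving carbon has 0.24 e on C3 at the reactant end of the path and 0.11 e on C3 at the transition state.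

How far along is the saddle point? C3-H6 has covered 54% of the way to its product bond order, and N6-H6 has covered 58% of the way to its product bond order. C4-C7 has covered 65% of the way to its product bond order. The three forming and breaking bonds have made 59% of their change in bond order on average. The blind forecast that the transition state would be late does not hold: this is a central transition state.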